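Which groups sit on the reacting atoms of this step? The reaction as drawn is `C[c:3]1[n:7][n:8][cH:2][n:10][n:5]1.CN(C)/[CH:6]=[CH:4]/C=O>>CN(C)[C@@H:6]1[C@H:2]2[N:8]=[N:7][C@:3](C)([N:5]=[N:10]2)[C@H:4]1C=O`.

As drawn, from left to right, this step is a Diels-Alder reaction of an azine with an alkene.

What does the azine carry? Its ring has six members: C3, N7, N8, C2, N10 and N5, in that order. C3 bears a methyl group and C2 a hydrogen atom.

What does the alkene carry? C6 bears a dimethylamino group and C4 a formyl group, and each of these two carbons has one hydrogen atom.

What stands on the product side? One bicyclic molecule, with C2 and C3 as its bridgeheads and three bridges of two atoms each between them: N8 and N7, N10 and N5, C6 and C4.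

Which bonds are new? C3-C4 forms, linking the carbon with the methyl group to the carbon with the formyl group. C2-C6 forms, linking the ring carbon with the hydrogen atom to the carbon with the dimethylamino group.

Which bonds are gone? No link between two atoms is lost outright. C4-C6 drops to a single bond. C3-N5, C3-N7, N10-C2 and N8-C2 each drop to a single bond, and N5-N10 and N7-N8 each rise to a double bond.

Each reaction energy is taken between the separate, relaxed molecules of the two sides; one set of geometries, optimised at B3LYP-D3(BJ)/def2-SVP, serves both levels; all energies are electronic energies in the gas phase.

This step's reaction energy is -3.0 kcal/mol at B3LYP-D3(BJ)/def2-SVP and 1.5 kcal/mol at B3LYP-D3(BJ)/def2-TZVP: the reaction energy shifts by +4.5 kcal/mol; the two levels give the reaction energy opposite signs.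

Over 586 counted steps of this class, the shift has its median at +6.0 kcal/mol; +5.1 kcal/mol to +7.5 kcal/mol holds eight of ten; this step is among those counted and lies under that span.

For a further step in this class, the estimate of the reaction energy at B3LYP-D3(BJ)/def2-TZVP is the value at B3LYP-D3(BJ)/def2-SVP plus 6.0 kcal/mol, allowing 1.5 kcal/mol, that span's farthest reach from its median; what the margin covers is the shift's spread among the counted steps, not the error of either level.

Worked on this step, -3.0 kcal/mol plus 6.0 kcal/mol makes 3.0 kcal/mol; the calculation at B3LYP-D3(BJ)/def2-TZVP has 1.5 kcal/mol; the difference, 1.5 kcal/mol, is inside the margin; since the margin is the span's longer side, a step beyond the end nearer the median can still lie inside it. For steps of this kind the more reliable ωB97M-V/def2-TZVP puts the reaction energy about 10 kcal/mol lower than B3LYP-D3(BJ)/def2-TZVP does, which would make it about -8 kcal/mol for this step. In electronic energy the step is therefore downhill, not uphill.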